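Start with the groups that sit on and next to the reacting atoms, and read them off this drawing, reactant on the left and product on the right: `C[C:2](=O)[N:4](C)/[C:9](C)=[N:1]/C1OCCO1>>C[C:2](=O)[N:1](C1OCCO1)/[C:9](C)=[N:4]/C`. The step drawn here, read from left to right, is a 1,3-shift of an acyl group between the two nitrogens of an amidine. Now take the reactant with me. What sits on N4? You count three substituents: a methyl group, the acetyl group through its carbonyl carbon C2, and the amidine carbon C9. N4 carries no hydrogen. And C2? It bears a methyl group and a doubly bonded oxygen, and its third bond runs to N4. C9 bears a methyl group of its own, a single bond to N4 and a double bond to N1. What does N1 carry beyond that double bond? One substituent, a saturated ring carbon. That ring carbon stands between two oxygens, and those oxygens are linked through two methylene groups. Count round and you get a five-membered ring, a dioxolane. Neither molecule carries a formal charge, and both sides hold the same atoms, so you are looking at two isomers. Which bonds change? Take them one at a time, by their labels. C2-N4 breaks. C2-N1 forms as the new bond. N4-C9 rises to a double bond. C9-N1 drops to a single bond. What is new in the product? N1 bears the acetyl group, the ring carbon and a single bond to C9, and N4 bears its methyl group and a double bond to C9. Both barriers count from the reactant at its lowest located minimum, at B3LYP-D3(BJ)/def2-SVP in the gas phase, with geometries and harmonic frequencies of that level; in this class one molecule passes through the saddle point. Vibrations keep half a quantum each even at absolute zero: the zero-point energy; its change on the way to the saddle point goes into the barrier. A correction of -1.7 kcal/mol leads from 27.4 kcal/mol in electronic energy to 25.7 kcal/mol with zero-point energy. Over 59 counted reactions of the class: a median of -1.7 kcal/mol, -2.0 kcal/mol to -1.4 kcal/mol for four in five. What to try on a further reaction of the class: take off 1.7 kcal/mol, allow a margin of 0.3 kcal/mol; at least four cases in five stayed inside that. Here: 27.4 kcal/mol less 1.7 kcal/mol leaves 25.7 kcal/mol, against 25.7 kcal/mol computed: 0.0 kcal/mol apart, inside the margin.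

How often such an estimate holds was counted on some computed cases of the class; for further cases it may hold less often.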